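Two bonds have to break in `FC(F)(F)[C:9]1=[C:5](c2ccc(Br)cc2)[C@H:8]2CC[C@@H:4]1[C:3]2=[O:7]>>[O+:7]#[C-:3].FC(F)(F)[C:9]1=[CH:4]CC[CH:8]=[C:5]1c1ccc(Br)cc1`: C8-C3 and C4-C3. As drawn, from left to right, this step is a cheletropic loss of carbon monoxide from a cyclic ketone to a diene.

The reactant is a bicyclic ketone. Its carbonyl carbon C3 carries O7 and is joined to two other carbons, C8 and C4, so it forms a one-carbon bridge across a six-membered ring. That ring runs through C8, C5, C9 and C4, and then through two methylene carbons that link C4 to C8. C8 and C4 are the two bridgehead carbons, and each bears one hydrogen. C5 and C9 share the one carbon-carbon double bond of the reactant. C5 carries a para-bromophenyl group and C9 a trifluoromethyl group, which places the aryl group beside C8 and the trifluoromethyl group beside C4.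

In the product ring, C8-C5 rises to a double bond, C9-C4 rises to a double bond, and C5-C9 drops to a single bond. That ring is a cyclohexadiene whose two double bonds are joined through C5-C9, with the aryl group and the trifluoromethyl group on the two inner carbons of the diene. C3 and O7, drawn with a double bond in the ketone, end up as carbon monoxide, drawn with a triple bond, a negative formal charge on C3 and a positive one on O7.

The level is B3LYP-D3(BJ)/def2-SVP throughout, and the kind of energy is electronic; barriers are heights above the reactant at its lowest located minimum; nothing was optimised in a solvent model: the gas-phase geometries are kept, and the energy in such a model is computed on them as they are. In the gas phase this step's barrier is 35.4 kcal/mol; in a conductor-like polarizable continuum model of acetonitrile it is 36.8 kcal/mol; that makes a shift of +1.4 kcal/mol. With 453 steps of this class counted, the same change of medium shifts the barrier by +1.9 kcal/mol in the median, and by +1.0 kcal/mol to +2.4 kcal/mol in eight of ten; this step belongs to those counted and lies within that span. Where a further step of this class comes in, to get the barrier in the conductor-like model of acetonitrile, add 1.9 kcal/mol to the one in the gas phase, the margin being 0.9 kcal/mol, the farthest that the span runs from its median; the margin is on the shift alone, not on how true the continuum model is. For the step at hand, 35.4 kcal/mol plus 1.9 kcal/mol gives 37.3 kcal/mol; the barrier computed in the conductor-like model of acetonitrile is 36.8 kcal/mol, a distance of 0.5 kcal/mol, inside the margin; without the 1.9 kcal/mol of the rule the gap is 1.4 kcal/mol.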